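The bonds that have to be made and broken in `CC(=O)c1ccc([C@H:6]([CH:5]=[CH2:2])[O:9][C:3]#[N:8])cc1>>CC(=O)c1ccc(/[CH:6]=[CH:5]\[CH2:2][N:8]=[C:3]=[O:9])cc1` are N8-C2, which forms, and O9-C6, which breaks. The step drawn here, read from left to right, is a [3,3]-sigmatropic rearrangement of an allylic cyanate or thiocyanate to an isocyanate or isothiocyanate.

Read from the drawing, the reactant has C6 joined to the ring that carries the acetyl group, to the vinyl carbon C5 and to O9, while O9 bears the cyano group through C3. Six atoms thus run in a chain from N8 through C3, O9, C6 and C5 to C2. At the transition state the reacting atoms form a ring of six atoms. The other bonds of the chain change with the two named above: C3-O9 rises to a double bond, C6-C5 rises to a double bond, C5-C2 drops to a single bond, and N8-C3 goes from triple to double as drawn. The ring and the acetyl group stand unchanged on both sides of the arrow.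

How high does the saddle point of this step stand? From which point is that height counted, and how far does the figure move with the level of theory? Each figure for this saddle point comes with its own terms. For what comes next, unless the sentence names something else, read every energy as electronic energy at ωB97M-V/def2-TZVP on geometries from B3LYP-D3(BJ)/def2-SVP in the gas phase and every barrier as measured from the reactant at its lowest located minimum. For this rearrangement the calculation finds a barrier of 18.1 kcal/mol above the reactant at its lowest located minimum, in electronic energy at ωB97M-V/def2-TZVP//B3LYP-D3(BJ)/def2-SVP in the gas phase.

The reactant is one molecule, so the count starts from that molecule alone. A second starting point stands at the end of the path itself, where the calculation locates a barrier of 18.1 kcal/mol above the minimum at the reactant end of the path, in electronic energy at ωB97M-V/def2-TZVP//B3LYP-D3(BJ)/def2-SVP in the gas phase.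

What becomes of the figure when the geometries stay and the level changes? Keeping the structures of the saddle point and of the minima on both sides as B3LYP-D3(BJ)/def2-SVP gave them, the barrier in electronic energy above the reactant at its lowest located minimum in the gas phase is 12.3 kcal/mol at B3LYP-D3(BJ)/def2-SVP, 14.1 kcal/mol at PBE0-D3(BJ)/def2-TZVP, 19.4 kcal/mol at ωB97X-D/def2-SVP and 18.1 kcal/mol at ωB97M-V/def2-TZVP. Set against the level that supplied the geometries, in electronic energy in the gas phase, the change from B3LYP-D3(BJ)/def2-SVP to PBE0-D3(BJ)/def2-TZVP//B3LYP-D3(BJ)/def2-SVP raises the barrier, counted from the reactant at its lowest located minimum, by 1.8 kcal/mol. Against that same level, in electronic energy in the gas phase, the change from B3LYP-D3(BJ)/def2-SVP to ωB97X-D/def2-SVP//B3LYP-D3(BJ)/def2-SVP raises the barrier, counted from the reactant at its lowest located minimum, by 7.1 kcal/mol.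

Where does the step lead once the isocyanate stands complete? The step has a -26.3 kcal/mol reaction energy between the minima at the two ends of the path, in electronic energy at ωB97M-V/def2-TZVP//B3LYP-D3(BJ)/def2-SVP in the gas phase. The step shows a -32.3 kcal/mol reaction energy between the minima at the two ends of the path, in electronic energy at B3LYP-D3(BJ)/def2-SVP in the gas phase.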